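`CO[C:6]([CH:9]=[CH2:3])=[CH2:5].FC[CH:4]=[O:1]`

A single group on C6 separates the two reactions: a methoxy group in the diene `C=CC(=C)OC` and a bromine atom in the diene `C=CC(=C)Br`. The partner in both is the aldehyde `[O:1]=[CH:4]CF`, which has a fluoromethyl group on its carbonyl carbon C4. The methoxy member is drawn as `CO[C:6]([CH:9]=[CH2:3])=[CH2:5].FC[CH:4]=[O:1]>>CO[C:6]1=[CH:9][CH2:3][C@@H:4](CF)[O:1][CH2:5]1`. Two bonds form, C3-C4 and C5-O1. The product is a ring of six atoms. C9-C6 rises to a double bond. C3-C9 drops to a single bond, C6-C5 drops to a single bond and C4-O1 drops to a single bond. C6 forms neither new bond; it is joined directly to C5, which takes up O1, and to C9.

From the structures, one would expect the lone pairs of the methoxy oxygen to donate into the diene. The forecaster reasoned that this would raise the occupied orbitals of the diene and ease electron flow toward the aldehyde. Bromine was thought to donate only weakly. The forecaster expected the methoxy member to have the lower barrier. The forecaster judged that the margin would stay limited because the methoxy group would not be placed to assist C3-C4 directly. The setting, unless another is named: electronic energy, ωB97M-V/def2-TZVP//B3LYP-D3(BJ)/def2-SVP, the gas phase, with a barrier measured from the separated molecules. The members are compared by their exo transition states, and the endo ones are left out. The blind forecast that the methoxy member would have the lower barrier does not hold: the barrier in electronic energy above the separated molecules at ωB97M-V/def2-TZVP//B3LYP-D3(BJ)/def2-SVP in the gas phase for the bromo member, 25.3 kcal/mol, is lower than that for the methoxy member, 28.7 kcal/mol. On the size of the gap, the blind forecast of 2.5 kcal/mol for the gap by which the methoxy member would lie below the other, both barriers taken in electronic energy above the separated molecules at ωB97M-V/def2-TZVP//B3LYP-D3(BJ)/def2-SVP in the gas phase, came out 5.9 kcal/mol too large. In the calculation, the barrier in electronic energy above the separated molecules at ωB97M-V/def2-TZVP//B3LYP-D3(BJ)/def2-SVP in the gas phase of the methoxy member lies 3.4 kcal/mol above that of the bromo member. Beside this stands a second comparison: the barrier in electronic energy above the separated molecules at B3LYP-D3(BJ)/def2-SVP in the gas phase for the bromo member, 19.2 kcal/mol, is lower than that for the methoxy member, 22.1 kcal/mol.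

The transition states come next. The bond orders are of Wiberg's kind, in the IAO basis and the charges are IAO charges, at B3LYP-D3(BJ)/def2-SVP. The transition state is central in both members. The group stands beside C5. The bond to ask about now is C5-O1. The two members are about the same in the share of its change in bond order that C5-O1 has made, the charge on C3 and the charge on C4, all at the transition state. The remaining forming bond is C3-C4, at the other end of the diene. C3-C4 has covered 50% of the way to its product bond order at the transition state of the methoxy member, and C3-C4 has covered 45% of the way to its product bond order at the transition state of the bromo member. Within the methoxy member, at the transition state of the methoxy member, C5-O1 is less advanced than C3-C4. The charges on the reacting atoms come into view with the oxygen of the aldehyde: the optimised structures have -0.46 e on O1 at the transition state of the methoxy member beside -0.44 e on O1 at the transition state of the bromo member. At the carbon beside the group, the charge on C5 at the transition state of the methoxy member, -0.20 e, is more negative than that at the transition state of the bromo member, -0.13 e. At the end of the step, the reaction energy in electronic energy between the separate, relaxed molecules of the two sides at ωB97M-V/def2-TZVP//B3LYP-D3(BJ)/def2-SVP in the gas phase for the bromo member, -30.8 kcal/mol, is lower than that for the methoxy member, -29.5 kcal/mol. How does the charge on C5 at the transition state go along with the barrier in this pair? In this pair the lower barrier in electronic energy above the separated molecules at ωB97M-V/def2-TZVP//B3LYP-D3(BJ)/def2-SVP in the gas phase goes with the less negative charge on C5 at the transition state.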